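Read the groups around the reacting atoms in this drawing: `COC(=O)CS(=O)(=O)[N:5]=[S@:7](C)[CH2:8][C:9](C)=[CH2:4]>>COC(=O)CS(=O)(=O)[N:5]([CH2:4][C:9](C)=[CH2:8])[S:7]C`. On the left, S7 carries a methyl group and is bonded to N5. N5 carries a sulfonyl group, and behind that sulfonyl group sit a methylene and a methyl ester. The remaining substituent on S7 is the methylene C8, joined to C9, which bears a methyl group and the terminal methylene C4. On the right, N5 holds S7, the sulfonyl group and C4, and S7 is left with its methyl group and N5. So C4-N5 forms and C8-S7 breaks, in the same step. Along the chain, C9-C8 rises to a double bond, and C4-C9 and N5-S7 each drop to a single bond.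

The step drawn here, read from left to right, is a [2,3] rearrangement of an allyl sulfilimine to an N-allyl sulfenamide.

A synthetic chemist wants one thing from this drawing: the height of the climb from left to right. How high is it, and how far does that number differ from one level to another? The saddle point and the minima on both sides were optimised at B3LYP-D3(BJ)/def2-SVP, and every other level here is a single point on those structures. The level is B3LYP-D3(BJ)/def2-SVP in the gas phase, the energies are given in electronic energy and a barrier is counted from the reactant at its lowest located minimum, unless something else is named.

The first of the other levels keeps the functional and takes a new basis set. With B3LYP-D3(BJ)/def2-SVP as the reference, B3LYP-D3(BJ)/def2-TZVP//B3LYP-D3(BJ)/def2-SVP gives a barrier, counted from the reactant at its lowest located minimum, that is 5.2 kcal/mol higher, in electronic energy in the gas phase. The remaining two levels use a second functional, each with its own basis set. With B3LYP-D3(BJ)/def2-SVP as the reference, ωB97X-D/def2-SVP//B3LYP-D3(BJ)/def2-SVP gives a barrier, counted from the reactant at its lowest located minimum, that is 6.1 kcal/mol higher, in electronic energy in the gas phase. The last one pairs that second functional with another basis set. With B3LYP-D3(BJ)/def2-SVP as the reference, ωB97X-D/6-311+G(d,p)//B3LYP-D3(BJ)/def2-SVP gives a barrier, counted from the reactant at its lowest located minimum, that is 7.2 kcal/mol higher, in electronic energy in the gas phase.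

Now the barriers themselves, in the same order. The reference level has an 8.8 kcal/mol barrier at B3LYP-D3(BJ)/def2-SVP in the gas phase, in electronic energy, above the reactant at its lowest located minimum. Next stands a 14.0 kcal/mol barrier at B3LYP-D3(BJ)/def2-TZVP//B3LYP-D3(BJ)/def2-SVP in the gas phase, in electronic energy, above the reactant at its lowest located minimum. The second functional then brings a 14.9 kcal/mol barrier at ωB97X-D/def2-SVP//B3LYP-D3(BJ)/def2-SVP in the gas phase, in electronic energy, above the reactant at its lowest located minimum. The last entry is a 16.0 kcal/mol barrier at ωB97X-D/6-311+G(d,p)//B3LYP-D3(BJ)/def2-SVP in the gas phase, in electronic energy, above the reactant at its lowest located minimum.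

What lies between the two ends of the step, the sulfilimine and the sulfenamide? The reference level has a reaction energy of -25.5 kcal/mol at B3LYP-D3(BJ)/def2-SVP in the gas phase, in electronic energy, between the reactant and the product, each at its lowest located minimum. Next stands a reaction energy of -13.3 kcal/mol at B3LYP-D3(BJ)/def2-TZVP//B3LYP-D3(BJ)/def2-SVP in the gas phase, in electronic energy, between the reactant and the product, each at its lowest located minimum. The second functional then brings a reaction energy of -27.8 kcal/mol at ωB97X-D/def2-SVP//B3LYP-D3(BJ)/def2-SVP in the gas phase, in electronic energy, between the reactant and the product, each at its lowest located minimum. The last entry is a reaction energy of -22.1 kcal/mol at ωB97X-D/6-311+G(d,p)//B3LYP-D3(BJ)/def2-SVP in the gas phase, in electronic energy, between the reactant and the product, each at its lowest located minimum. Outside that comparison, for steps of this kind the more reliable ωB97M-V/def2-TZVP puts the reaction energy about 5 kcal/mol higher than ωB97X-D/6-311+G(d,p) does, which would make it about -17 kcal/mol for this step. ωB97M-V/def2-TZVP also gives this step a barrier of 20.4 kcal/mol.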